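The question is what "the barrier" of this one saddle point amounts to, and how many numbers that word can stand for.

The reaction as drawn, `C[C:1]#[N+:6][O-:8].C[N:9]=[C:2]=O>>C[c:1]1[n:6][o:8][n:9](C)[c:2]1=O`, has a methyl group on C1 and another on N9. In the first partner C1 is triple-bonded to N6, which carries a formal positive charge, and N6 is bonded to O8, which carries a formal negative charge. In the second partner N9 is double-bonded to C2, and C2 holds a doubly bonded oxygen of its own. Two bonds must form, C1-C2 and O8-N9, while C1-N6 drops to a double bond and C2-N9 drops to a single bond. The atoms C1, N6, O8, N9 and C2 make up the five-membered ring of the product, and C2 keeps its oxygen outside that ring. As drawn, from left to right, this step is a 1,3-dipolar cycloaddition of a nitrile oxide to an isocyanate. This way round at the carbon-nitrogen double bond is computed here as a rival to the others; whether partners of these two kinds take it in an experiment is not said here.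

How high is the saddle point? How far does its number move with the kind of energy, with the level of theory and with the medium? Where does the step end?

In this answer, barriers are counted from the separated molecules; unless something else is named they are given in electronic energy, in the gas phase, at ωB97M-V/def2-TZVP//B3LYP-D3(BJ)/def2-SVP. The starting figure is a 38.3 kcal/mol barrier in electronic energy above the separated molecules at ωB97M-V/def2-TZVP//B3LYP-D3(BJ)/def2-SVP in the gas phase.

Now the kind of energy changes while the saddle point stays. Zero-point energy comes first, with a 38.8 kcal/mol barrier in electronic energy with zero-point energy above the separated molecules at ωB97M-V/def2-TZVP//B3LYP-D3(BJ)/def2-SVP in the gas phase. The enthalpy of activation is the enthalpy of the saddle point minus that of the separated reactants at the chosen temperature. For that quantity the calculation has a 38.1 kcal/mol barrier in enthalpy above the separated molecules at ωB97M-V/def2-TZVP//B3LYP-D3(BJ)/def2-SVP in the gas phase. Free energy comes in several forms. Treating every mode as harmonic leads to a 49.1 kcal/mol barrier in free energy (harmonic, 1 atm) above the separated molecules at ωB97M-V/def2-TZVP//B3LYP-D3(BJ)/def2-SVP in the gas phase. Handling the low modes separately leads to a 49.9 kcal/mol barrier in free energy (low modes after Grimme, 1 atm) above the separated molecules at ωB97M-V/def2-TZVP//B3LYP-D3(BJ)/def2-SVP in the gas phase. The other standard state gives a 47.2 kcal/mol barrier in free energy (harmonic, 1 M) above the separated molecules at ωB97M-V/def2-TZVP//B3LYP-D3(BJ)/def2-SVP in the gas phase and a 48.0 kcal/mol barrier in free energy (low modes after Grimme, 1 M) above the separated molecules at ωB97M-V/def2-TZVP//B3LYP-D3(BJ)/def2-SVP in the gas phase.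

Next the energy is recomputed on unchanged structures. Keeping the structures of the saddle point and of the minima on both sides as B3LYP-D3(BJ)/def2-SVP gave them, the barrier in electronic energy above the separated molecules in the gas phase is 31.4 kcal/mol at B3LYP-D3(BJ)/def2-SVP, 29.2 kcal/mol at B3LYP-D3(BJ)/6-31G(d), 43.3 kcal/mol at M06-2X/def2-TZVP, 37.9 kcal/mol at ωB97X-D/6-311+G(d,p) and 38.3 kcal/mol at ωB97M-V/def2-TZVP. Set against the geometry's own level, going from B3LYP-D3(BJ)/def2-SVP to B3LYP-D3(BJ)/6-31G(d)//B3LYP-D3(BJ)/def2-SVP, in electronic energy in the gas phase, lowers the barrier, counted from the separated molecules, by 2.2 kcal/mol. Next, going from B3LYP-D3(BJ)/def2-SVP to M06-2X/def2-TZVP//B3LYP-D3(BJ)/def2-SVP, in electronic energy in the gas phase, raises the barrier, counted from the separated molecules, by 11.9 kcal/mol. Finally, going from B3LYP-D3(BJ)/def2-SVP to ωB97X-D/6-311+G(d,p)//B3LYP-D3(BJ)/def2-SVP, in electronic energy in the gas phase, raises the barrier, counted from the separated molecules, by 6.5 kcal/mol.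

The medium comes last. Here, going from the gas phase to a conductor-like polarizable continuum model of toluene at B3LYP-D3(BJ)/def2-SVP, in electronic energy, raises the barrier, counted from the separated molecules, by 1.4 kcal/mol. Beside that, going from the gas phase to a conductor-like polarizable continuum model of acetonitrile at B3LYP-D3(BJ)/def2-SVP, in electronic energy, raises the barrier, counted from the separated molecules, by 2.8 kcal/mol. One further entry completes the series: going from the gas phase to the SMD (solvation model based on density) continuum model of acetonitrile at B3LYP-D3(BJ)/def2-SVP, in electronic energy, raises the barrier, counted from the separated molecules, by 1.7 kcal/mol.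

The step has a -2.3 kcal/mol reaction energy in electronic energy between the minima at the two ends of the path at B3LYP-D3(BJ)/def2-SVP in the gas phase. The path ends on a -9.0 kcal/mol reaction energy in electronic energy between the minima at the two ends of the path at ωB97M-V/def2-TZVP//B3LYP-D3(BJ)/def2-SVP in the gas phase.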